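Which bonds have to be made and broken in `CO[C:7](=O)[C@:1]1(C)[CH:6]=[CH:3][CH:5]=[C:9]1C(F)F>>CO[C:7](=O)[C@H:6]1[C:1](C)=[C:9](C(F)F)[CH:5]=[CH:3]1`? C7-C6 has to be made, and C7-C1 has to be broken. As drawn, from left to right, this step is a [1,5]-sigmatropic shift of an acyl group around a cyclopentadiene ring.

What is the reactant? It is a ring of five carbons, C1, C6, C3, C5 and C9, with one saturated ring atom, C1. That carbon is a stereocentre as drawn: it bears a methyl group and a methyl ester group, whose carbonyl carbon is C7, and its ring neighbours are C6 and C9. The two ring double bonds are C6-C3 and C5-C9, and the single bond C3-C5 joins them. C6, C3 and C5 each bear one hydrogen, and C9 bears the difluoromethyl group.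

Which group changes its place? The ester group passes as a whole from C1 to the neighbouring ring carbon C6, with its methoxy group and its carbonyl oxygen still on C7. The methyl group stays on C1.

What becomes of the ring bonds? C1-C9 rises to a double bond, and C3-C5 rises to a double bond. C6-C3 drops to a single bond, and C5-C9 drops to a single bond. All of this belongs to the same step.

What is new in the product? Its saturated ring atom and stereocentre is C6, which bears a hydrogen and the ester group. The methyl group and the difluoromethyl group now stand on the two ends of one ring double bond.

The geometries come from B3LYP-D3(BJ)/def2-SVP; the barriers, electronic energies in the gas phase, count from the reactant at its lowest located minimum. -0.6 kcal/mol: by so much this step's barrier moves from B3LYP-D3(BJ)/def2-SVP, 29.6 kcal/mol, to B3LYP-D3(BJ)/def2-TZVP, 29.0 kcal/mol. Over 136 steps of the class, computed alike, that change has a median of +0.3 kcal/mol; its middle eight tenths run from -0.4 kcal/mol to +0.8 kcal/mol: this step lies under the lower end of that span. The class's median move, +0.3 kcal/mol, is small: what counts on a next step of this class computed alike is the allowance: the barrier at B3LYP-D3(BJ)/def2-SVP with the median added came within 0.7 kcal/mol of the barrier at B3LYP-D3(BJ)/def2-TZVP in eight of ten or more of these steps. This step's own sum, 29.9 kcal/mol, misses its barrier at B3LYP-D3(BJ)/def2-TZVP by 0.9 kcal/mol: more than the allowance; with nothing added the two barriers lie 0.6 kcal/mol apart; this step is itself among the 136 steps counted.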